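Take the step `CO/[C:3]([CH:5]=[CH2:2])=[CH:4]\COC/[CH:6]=[CH:1]/OC>>CO[C:3]1=[CH:5][CH2:2][C@@H:1](OC)[C@@H:6]2COC[C@H:4]12` and look at what sits on or next to its reacting atoms. The step drawn here, read from left to right, is an intramolecular Diels-Alder reaction. What do you find on those atoms? C1 carries a methoxy group, and C2 is a methylene end. C4 and C6 each carry one hydrogen and a methylene of a tether, and that tether, methylene, ether oxygen, methylene, links C4 to C6. Next to C4 stands C3, with a second methoxy group. What is the reactant, then? It is an open-chain ether: at one end the diene, with C2-C5 and C3-C4 drawn double and C5-C3 single between them, and at the other end the alkene C1-C6. What is new on the product side? Two bonds form, C2-C1 and C4-C6. And what is gone? No bond breaks, but C2-C5, C3-C4 and C1-C6 each drop to a single bond, while C5-C3 rises to a double bond. And the product? You have a bicyclic ether, a six-membered carbocycle fused to a five-membered ring that holds the ether oxygen. The two rings share C4-C6.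

By reaction energy is meant the difference between the reactant and the product, each at its lowest located minimum; all energies are electronic energies in the gas phase; the geometries come from B3LYP-D3(BJ)/def2-SVP and stay the same at both levels. At B3LYP/def2-SVP this step's reaction energy is -34.5 kcal/mol; at B3LYP-D3(BJ)/def2-SVP it is -38.2 kcal/mol; the shift is -3.7 kcal/mol. For this class (360 counted steps), the same change of level shifts the reaction energy by -5.7 kcal/mol in the median, by -7.7 kcal/mol to -2.5 kcal/mol in eight of ten; this step is among those counted and lies inside that span. As to a further step of the class, take 5.7 kcal/mol off the value at B3LYP/def2-SVP, and the result estimates that step's reaction energy at B3LYP-D3(BJ)/def2-SVP, with a margin of 3.2 kcal/mol, that span's farthest reach from its median; the margin is on the shift between the two levels alone, not on how accurate either level is. On this step: -34.5 kcal/mol less 5.7 kcal/mol gives -40.2 kcal/mol; the value computed at B3LYP-D3(BJ)/def2-SVP is -38.2 kcal/mol; the two values lie 2.0 kcal/mol apart, inside the margin.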